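`[CH2:9]=[CH2:2].[H]/N=C\[C:3](=N/[H])[NH:8]C`

Look at four bonds, C9-C3, C2-N8, N8-C3 and C2-C9: which have to be made, and which have to be broken? You can read that off the reaction as drawn: `[CH2:9]=[CH2:2].[H]/N=C\[C:3](=N/[H])[NH:8]C>>[H]/N=C\[C:3](=N/[H])[CH2:9][CH2:2][NH:8]C`. A carbon-carbon bond forms, a carbon-nitrogen bond forms, a carbon-nitrogen bond breaks and a carbon-carbon double bond becomes a single bond: this pattern the step shares with the other members of its class, steps that start from two molecules, all from a public data set, all recomputed alike. In the steps of one class the same bonds change and the same ones share an atom; the members have at most 10 non-hydrogen atoms.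

Now take the molecules one at a time. What is the first one? It is ethene, and C9 and C2 are the two methylene ends of its double bond. The second molecule is an open chain with C3 at its centre. What does C3 carry? It has a double bond to an imine nitrogen that bears one hydrogen, a single bond to the carbon of a second imine group, whose nitrogen also bears one hydrogen, and a single bond to N8. N8 in turn bears one hydrogen and a methyl group. Now you can answer the opening question. C9-C3 forms, C2-N8 forms, N8-C3 breaks, and C2-C9 drops to a single bond. At the saddle point the reacting atoms C3, C9, C2 and N8 form a ring of four atoms. What is new in the product? A two-carbon chain now stands between C3 and N8: C3 bears C9 in place of N8, and N8 bears C2 in place of C3.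

The geometries come from B3LYP-D3(BJ)/def2-SVP; the barriers, electronic energies in the gas phase, count from the separated molecules. This step's barrier reads 54.8 kcal/mol at M06-2X/def2-TZVP and 55.6 kcal/mol at ωB97M-V/def2-TZVP, a move by +0.8 kcal/mol. Of its class 217 steps are computed alike: for them that move has a median of -0.9 kcal/mol, and eight of ten lie between -2.0 kcal/mol and +0.2 kcal/mol: this step lies over the upper end of that span. The class's median move, -0.9 kcal/mol, is smaller than the allowance, so it is the allowance that counts; for a next step of this class computed alike, add the class's median to its barrier at M06-2X/def2-TZVP and allow 1.1 kcal/mol either way for the barrier at ωB97M-V/def2-TZVP: of the steps counted, eight of ten or more bear that out. Left as it stands, this step's 54.8 kcal/mol at M06-2X/def2-TZVP lies 0.8 kcal/mol from its barrier at ωB97M-V/def2-TZVP; the sum with the median, 53.9 kcal/mol, is 1.7 kcal/mol off, outside the allowance; here the barrier at M06-2X/def2-TZVP taken as it is lies nearer than the sum. This step belongs to the 217 steps counted.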